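What can be read off the drawing before any number is asked for? The reactant `CC(C)[N:3]1O[CH:8]1[CH3:4]` is a three-membered ring of nitrogen, oxygen and carbon. N3 carries an isopropyl group, and its ring neighbours are the oxygen and C8. C8 carries one hydrogen and the methyl carbon C4. In the product `CC(C)[N@+:3]1([CH3:4])O[CH-:8]1` the same ring is still drawn, but C4 now sits on N3, which has four substituents and a formal positive charge, while C8 keeps only its hydrogen and bears a formal negative charge. Two bonds differ between the two drawings. C4-N3 forms. C8-C4 breaks. N3 and C8 are bonded to each other on both sides, so the three reacting atoms make a ring of three at the saddle point.

What would someone say who had only these drawings? The forecaster reasoned that the methyl group bridges two anchor atoms held close by their own ring bond, so it expected both partial bonds to be stretched but to stay within reach of the methyl carbon. It expected the breaking carbon-carbon contact to be the longer of the two, since it held that such a bond is intrinsically longer than a carbon-nitrogen one. The forecaster thought that a charge-separated product on a small ring should lie high above the neutral reactant. From that it inferred a product-like saddle point, and it expected the old bond to C8 to be further gone than the new bond to N3 is made. The forecaster judged that the isopropyl group and the ring oxygen would each help a little and hinder a little, and it expected a large barrier.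

The first thing to be known is where C4 stands between its two anchors. The optimised saddle point shows lengths of 1.90 Å for C4-N3 and 2.13 Å for C8-C4 at the transition state. For the forming contact, the forecast of 2.02 Å for C4-N3 came out 0.12 Å too long, which counts as a hit. For the breaking one, the forecast of 2.10 Å for C8-C4 came out 0.03 Å too short, which counts as a hit.

Distances alone say nothing on how much bonding is left, and a definition is needed here: by bond order is meant the Wiberg bond order in the IAO basis, by charge the IAO charge, at B3LYP-D3(BJ)/def2-SVP on the data set's geometries. With that settled, the calculation gives C4-N3 with a bond order of 0.44 at the transition state and C8-C4 with a bond order of 0.41. On how far each has come: C4-N3 has made 45% of its change in bond order, and C8-C4 has made 61% of its change in bond order. On the comparison of the two bonds: the blind forecast that C8-C4 would be further along than C4-N3 at the transition state has the numbers leaning in its favour: they put C8-C4 ahead, though not by enough on every measure for a firm call. As for the saddle point as a whole, on average the two forming and breaking bonds stand at 53% of their change in bond order at the transition state, and the saddle point is central.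

Has the formal charge pattern of the product already shown itself at this geometry? The calculation gives N3 with a charge of -0.01 e at the transition state and C8 with a charge of -0.17 e.

Only now is the question of height worth asking, and it needs a convention: energies are given in electronic energy at B3LYP-D3/TZVP in the gas phase, unless something else is named, and a barrier is counted from the reactant as the data set optimised it on its own. The energies are the RGD1 data set's own, at B3LYP-D3/TZVP; the set assigned the saddle point to this reaction with a trained classifier and reports no path followed from it at a DFT level; bond orders and charges are ours, at B3LYP-D3(BJ)/def2-SVP on the data set's geometries. The calculation then gives a barrier of 114.2 kcal/mol in electronic energy at B3LYP-D3/TZVP in the gas phase (above the reactant as the data set optimised it on its own). Held against that value, the blind forecast of 55.0 kcal/mol for the barrier in electronic energy at B3LYP-D3/TZVP in the gas phase (above the reactant as the data set optimised it on its own) came out 59.2 kcal/mol too low. How do the two sides compare? The calculation gives a reaction energy of 61.9 kcal/mol in electronic energy at B3LYP-D3/TZVP in the gas phase (between the molecules of the two sides, each as the data set optimised it on its own). What remains to be asked is the way back, for which the calculation gives a reverse barrier of 52.3 kcal/mol in electronic energy at B3LYP-D3/TZVP in the gas phase (above the product as the data set optimised it on its own).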